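What exactly changes in this cyclobutyl sulfoxide when its sulfur group leaves?

Let us take it from the drawing, beginning with the groups around the reacting atoms: `C[S@:8](=[O:9])[C@:4]1(C2CCCC2)CC[CH2:2]1>>C[S:8][OH:9].C1CCC([C:4]2=[CH:2]CC2)C1`. The step drawn here, read from left to right, is a sulfoxide syn elimination.

The left side is one molecule, `C[S@](=O)C1(C2CCCC2)CCC1`, a cyclobutane ring with a cyclopentyl group and a methylsulfinyl group on the same ring carbon. That carbon is C4, and it carries no hydrogen. S8 is bonded to C4, to a methyl group and, by a double bond as drawn, to O9. Next to C4 in the ring stands C2, a methylene carbon with two hydrogens, one of them named H2.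

The right side holds two molecules. One is `C[S:8][OH:9]`, methanesulfenic acid, where O9 stands between S8 and H2, with a single bond to each. The other is `[CH:2]1=[C:4](C2CCCC2)CC1`, a cyclobutene with the cyclopentyl group on C4.

Now the bonds. H2 passes from C2 to O9, so H2-C2 breaks and H2-O9 forms. C4-S8 breaks as well, and C2-C4 rises to a double bond.

The energies are electronic, in the gas phase; one set of geometries, optimised at B3LYP-D3(BJ)/def2-SVP, serves both levels; each reaction energy is taken between the separate, relaxed molecules of the two sides. This step's reaction energy is 21.4 kcal/mol at M06-2X/def2-TZVP and 23.4 kcal/mol at ωB97M-V/def2-TZVP, a shift of +2.0 kcal/mol. In this class, with 87 steps counted, the median shift is +1.9 kcal/mol, with eight of ten between +1.5 kcal/mol and +2.3 kcal/mol; among those counted, this step lies inside that span. On a further step of the class, the class's rule gives that step's reaction energy at ωB97M-V/def2-TZVP as the one at M06-2X/def2-TZVP plus 1.9 kcal/mol; 0.4 kcal/mol is the margin (how far that span reaches from its median); that margin is on the change of level alone. Worked on this step, 21.4 kcal/mol plus 1.9 kcal/mol makes 23.3 kcal/mol, where ωB97M-V/def2-TZVP gives 23.4 kcal/mol; the two values lie 0.1 kcal/mol apart, inside the margin.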